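`C[Si](C)(C)O/[C:1]([CH:11]=[CH2:5])=[CH:4]/[CH:3]=[CH:2]\[CH3:8]>>C[Si](C)(C)O[C:1](=[CH:11]/[CH3:5])/[CH:4]=[CH:3]\[CH:2]=[CH2:8]`

`CC/[C:1]([CH:11]=[CH2:5])=[CH:4]/[CH:3]=[CH:2]\[CH3:8]>>CC[C:1](=[CH:11]/[CH3:5])/[CH:4]=[CH:3]\[CH:2]=[CH2:8]`

One class holds both reactions shown: taken from left to right as drawn, either one is a [1,7]-sigmatropic hydrogen shift.

Same in both members: a chain of seven carbons, running C5, C11, C1, C4, C3, C2, C8, with the same labels on each side. On the left-hand side of each reaction, C5 is a methylene end and C8 is a methyl end carrying H8, with double bonds at C11-C5, C4-C1 and C2-C3. Going to the right-hand side, H8-C5 forms and H8-C8 breaks. C8-C2, C3-C4 and C1-C11 each rise to a double bond, and C2-C3, C4-C1 and C11-C5 each drop to a single bond. The right-hand side therefore has C5 as the methyl end and C8 as the methylene end.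

The one changed group is the one on C1: the trimethylsiloxy member carries a trimethylsiloxy group, bonded through its oxygen, and the ethyl member an ethyl group, bonded through a carbon. It is on C1 on both sides, and C1 is itself an atom whose bonds change. Counted along the chain, C1 is two bonds from C5 and four bonds from C8, the two carbons that hold H8.

A difference of 1.0 kcal/mol or less is too close to call; above that, the lower reaction energy is the more negative or less positive one; the level B3LYP-D3(BJ)/def2-SVP and the gas phase are common to the four reaction energies; a reaction energy is, for both members, the difference between the reactant and the product, each at its lowest located minimum, left-hand side subtracted from right-hand side; reactants and products keep the structures optimised at B3LYP-D3(BJ)/def2-SVP, where their harmonic frequencies are computed as well; in the free energies the temperature is 298.15 K and each molecule is an ideal gas at 1 atm.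

In electronic energy the reaction energy of the trimethylsiloxy member is 1.2 kcal/mol and that of the ethyl member 2.6 kcal/mol: a difference of 1.4 kcal/mol, and the trimethylsiloxy member lies lower.

Taken in free energy, the reaction energy is 2.2 kcal/mol in the trimethylsiloxy member's case and 2.7 kcal/mol in the ethyl member's; the two differ by 0.5 kcal/mol: too close to call.

On paper, the ethyl member's reaction forwards and the trimethylsiloxy member's backwards add up to an exchange, whose energy is the ethyl member's reaction energy less the trimethylsiloxy member's.

The step from electronic energy to free energy changes the reaction energy of the trimethylsiloxy member by +1.0 kcal/mol and that of the ethyl member by +0.1 kcal/mol; the difference between the two changes by 0.9 kcal/mol, from +1.4 kcal/mol to +0.5 kcal/mol.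

Within the class (140 counted pairs from 63 reactions), the median sizes are 0.3 kcal/mol for the shift of a reaction energy and 0.5 kcal/mol for the change of a difference; in eight pairs out of ten the change stays at 0.8 kcal/mol or less; 90 pairs can be ranked in electronic energy, and in free energy the ranking is unchanged in 80, reversed in none and lost, as too close, in 10; this pair was itself counted.

On a further pair from this class, take the difference as it stands in electronic energy and use that value in free energy: eight pairs out of ten stay within 0.8 kcal/mol; the ranking is kept in 80 of 90 ranked pairs; single reaction energies are shifted no more than differences in this class: 0.3 kcal/mol against 0.5 kcal/mol in the median; whether the harmonic treatment is right in itself, these counts do not say.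

The rule, applied to this pair, misses by 0.9 kcal/mol, outside the 0.8 kcal/mol allowed; and a ranking is possible in electronic energy (the trimethylsiloxy member lower) but not in free energy.

How often such an estimate holds was counted on some computed cases of the class; for further cases it may hold less often.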